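Student: How can `CCC[C@H]1C[C@H]1O` fall apart into three molecules in a single step, and what does that cost?

Tutor: Start with the ring of six atoms in which everything happens. Trace it on the labelled drawing, `C[CH2:5][CH2:3][C@@H:7]1[C@H](O)[CH2:8]1`: H5 sits on C5, C5 is joined to C3, C3 to the ring carbon C7, C7 to its ring neighbour C8, and C8 carries H8. Bring H8 round to H5 and the loop is closed. The whole change reads `C[CH2:5][CH2:3][C@@H:7]1[C@H](O)[CH2:8]1>>C[CH:5]=[CH2:3].OC1[CH:8]=[CH:7]1.[H][H]`.

Now list the work. C5-H5 breaks, C8-H8 breaks and C3-C7 breaks, while H5-H8 forms as the new bond of dihydrogen. C5-C3 rises to a double bond and gives `[CH2:3]=[CH:5]C`. C7-C8 rises to a double bond inside the three-membered ring and gives `OC1[CH:8]=[CH:7]1`. The hydroxyl group sits on the third ring carbon, next to C7 and C8, and the methyl group sits on C5; neither belongs to the loop.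

That leaves questions. What does the loop look like at the saddle point? At B3LYP-D3(BJ)/def2-SVP in the gas phase, the geometry shows H5-H8 at 0.86 Å and C5-H5 at 1.70 Å and C3-C7 at 2.33 Å and C8-H8 at 1.65 Å at the transition state. For scale, the molecule starts with C3-C7 at 1.53 Å at the reactant end of the path, and free dihydrogen ends with H5-H8 at 0.76 Å at the product end of the path.

How much of the bonding has already changed there? The calculation gives a mean progress of 73% over the four forming and breaking bonds (by Wiberg bond order) at the transition state, and the transition state is late. What about the two bonds that gain double-bond character? The same analysis finds C5-C3 with a Wiberg bond order (IAO basis) of 1.64 at the transition state and C7-C8 with a Wiberg bond order (IAO basis) of 1.56.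

Do the two hydrogens leave their carbons separately? At this level along the path C5-H5 and C8-H8 change together, and the path runs in one stage.

Which atoms actually move as the system crosses the top? The saddle point has a single imaginary frequency of 887i cm-1. In that mode C8-H8 makes up 40% of the motion in the imaginary mode, while C3-C7 makes up 4% of the motion in the imaginary mode.

Do the hydrogens carry charge as they meet? The calculation puts an IAO charge of 0.02 e on H5 at the transition state and an IAO charge of 0.03 e on H8.

Finally, your question of cost, and of where the step ends. This level of theory gives a barrier of 105.4 kcal/mol in electronic energy above the minimum at the reactant end of the path and a reaction energy of 77.4 kcal/mol in electronic energy.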